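One bond to make and one to break in `N1O[CH:1]([OH:3])[N:2]=[CH:5]1>>N1O[CH:1]=[N:2][CH:5]1[OH:3]`: C5-O3 forms, C1-O3 breaks. Steps of two public data sets, computed anew, with the same pattern of forming, breaking and order-changing bonds between the same elements make up its class.

The reactant is a neutral ring of five atoms. Going round it: the ring oxygen, C1, N2, C5, then a ring nitrogen that carries hydrogen, and that nitrogen is bonded back to the ring oxygen, so the ring holds a nitrogen-oxygen single bond. C1 is the saturated ring carbon: it bears the hydroxyl group through O3, one hydrogen, the ring oxygen and N2, which puts three heteroatoms on one carbon. N2 carries no hydrogen and has a double bond to C5. C5 bears one hydrogen and has a single bond to the ring nitrogen, so it stands between two nitrogens.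

C1 and C5 are both bonded to N2, so the hydroxyl group passes between the two ring neighbours of one nitrogen. Its oxygen O3 keeps its hydrogen. C1-O3 breaks and C5-O3 forms, C5-N2 drops to a single bond, and C1-N2 rises to a double bond. The ring oxygen and the ring nitrogen that carries hydrogen take no part in the change as drawn, and each keeps its two ring bonds.

The product is an isomer, again with a ring of five atoms. New in it: C5 is now the saturated carbon and bears the hydroxyl group, while C1 bears just its hydrogen beside the ring oxygen and the new double bond to N2. At the saddle point the reacting atoms C1, N2, C5 and O3 form a ring of four atoms.

Gas phase, electronic energies, barriers from the minimum at the reactant end of the path; the geometries come from B3LYP-D3(BJ)/def2-SVP. Between M06-2X/def2-TZVP and ωB97M-V/def2-TZVP this step's barrier moves by -4.0 kcal/mol: from 66.4 kcal/mol to 62.4 kcal/mol. Its class, 72 steps computed alike, has a median of -3.7 kcal/mol for that change, with eight of ten from -4.5 kcal/mol to -2.5 kcal/mol: this step lies inside that span. Add the class's median to a barrier at M06-2X/def2-TZVP: in eight of ten or more of these steps the sum lay within 1.2 kcal/mol of the barrier at ωB97M-V/def2-TZVP; on a next step of the class allow for as much. For this step too the sum came within the allowance: 62.7 kcal/mol, 0.3 kcal/mol from its barrier at ωB97M-V/def2-TZVP; without the median added the miss is 4.0 kcal/mol; this step is itself among the 72 steps counted.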